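The nitrile oxide `C[Si](C)(C)[C:6]#[N+:2][O-:8]` carries a trimethylsilyl group on C6, and C6 is joined by a triple bond to N2, which bears a formal positive charge; the terminal atom O8 bears a formal negative charge. C6, N2 and O8 thus make a chain of three atoms with C6 and O8 at its ends. The other partner, `CC/[CH:3]=[CH:1]/C=O`, is an aldehyde with a double bond between C1 and C3. C1 bears the formyl group and one hydrogen; C3 bears the ethyl group and one hydrogen. The formyl and ethyl groups stand on opposite sides of that double bond as drawn. The reaction as drawn is `C[Si](C)(C)[C:6]#[N+:2][O-:8].CC/[CH:3]=[CH:1]/C=O>>CC[C@@H:3]1[O:8][N:2]=[C:6]([Si](C)(C)C)[C@H:1]1C=O`. Across the arrow, each end of the chain meets one carbon of the double bond: C6 is joined to C1, the carbon with the formyl group, and O8 is joined to C3, the carbon with the ethyl group. Two bonds form, C6-C1 and O8-C3, and a ring of five atoms closes: C1, C3, O8, N2 and C6. In that ring C6-N2 drops to a double bond and C1-C3 drops to a single bond, and the formal charges on N2 and O8 are gone. C6 keeps the trimethylsilyl group, and the formyl group on C1 and the ethyl group on C3 stay as they are drawn in the reactants. C1 and C3 each carry four different groups in the product `CC[C@@H:3]1[O:8][N:2]=[C:6]([Si](C)(C)C)[C@H:1]1C=O`, and it is drawn with both of these stereocentres defined. All of this happens in a single step with one saddle point, where the reacting atoms form a ring of five atoms and the formyl group's C=O lies s-trans to the reacting C1-C3 double bond. How high does the barrier stand? No structure was relaxed in a solvent: each number there rests on single points at the gas-phase geometries and is set against the gas phase; energies are electronic, at B3LYP-D3(BJ)/def2-SVP, the barrier counted from the complex of the two partners; 0.5 kcal/mol or less counts as about the same. The calculation gives this step a barrier of 20.0 kcal/mol in the gas phase. In acetonitrile the conductor-like model lowers the barrier by 0.2 kcal/mol and SMD lowers it by 0.4 kcal/mol: both count as about the same as in the gas phase. In toluene the conductor-like model lowers the barrier by 0.1 kcal/mol and SMD leaves it unchanged to the tenth of a kcal/mol: both count as about the same as in the gas phase. Acetonitrile and toluene leave the barrier about where the other does, 0.1 kcal/mol apart, both in the conductor-like model. Charges are IAO charges. The labelled atoms are C6, N2 and O8 of the nitrile oxide and C1 and C3 of the aldehyde: C6-C1 and O8-C3 form, C6-N2 drops to a double bond, C1-C3 drops to a single bond, and N2-O8 is drawn as a single bond on both sides. At the transition state the labelled atoms bear 0.29 e less charge, signs aside, than at the reactant end of the path. In every 100 steps computed alike whose labelled atoms bear over 0.10 e less charge, signs aside, at the transition state, acetonitrile in the conductor-like model lowers the barrier in 31, raises it in 33 and leaves it about the same in 36: this step belongs to the 36 with about the same barrier; in SMD acetonitrile leaves this step's barrier about the same.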